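`C[O:5][CH2:3][CH:7](C)[N:6](C)N`

The ring of atoms in which the bonds change runs C3, O5, C7, N6 at the saddle point of the step `C[O:5][CH2:3][CH:7](C)[N:6](C)N>>C[O:5][CH:7](C)[CH2:3][N:6](C)N`. The steps of one class all share one pattern of changing bonds between the same elements; in this step a carbon-nitrogen bond forms, a carbon-oxygen bond forms, a carbon-nitrogen bond breaks and a carbon-oxygen bond breaks; the members are steps that start from one molecule, taken from two public data sets and computed anew. The sorting looks at the changing bonds and at which of them share an atom, at nothing beyond in the molecule; the members hold up to 9 non-hydrogen atoms. The reactant `C[O:5][CH2:3][CH:7](C)[N:6](C)N` is an open-chain molecule that holds an ether and a hydrazine unit, and no atom in it carries a formal charge. C3 is a methylene carbon, bonded to C7 and to O5. O5 is the ether oxygen, and its second substituent is a methyl group. C7 is a methine carbon: it bears one hydrogen and a methyl group and is bonded to C3 and to N6. With four different substituents, C7 is a stereocentre, drawn with no configuration. N6 is a tertiary nitrogen: besides C7 it bears a methyl group and the terminal nitrogen of the hydrazine unit, which bears two hydrogens. In the step, C3-O5 breaks and C7-N6 breaks. C3-N6 forms and C7-O5 forms. The product `C[O:5][CH:7](C)[CH2:3][N:6](C)N` has the methoxy group on C7 through the new bond C7-O5, and the hydrazine unit on C3 through the new bond C3-N6. In this class one molecule passes through the saddle point; its barriers here are measured from the minimum at the reactant end of the path, at B3LYP-D3(BJ)/def2-SVP, gas phase, on that level's own geometries and harmonic frequencies. The zero-point energy is the vibrational energy left at absolute zero; the saddle point's share less the starting point's is added to the electronic barrier. This step has an electronic barrier of 81.4 kcal/mol; with zero-point energy it stands at 77.3 kcal/mol: a correction of -4.1 kcal/mol. Four in five of 104 counted steps of the class show a correction from -4.6 kcal/mol to -2.8 kcal/mol, median -4.0 kcal/mol; this step's correction lies inside that range. A margin of 1.2 kcal/mol around the electronic barrier less 4.0 kcal/mol took in at least four in five of these steps: keep it for a further step. Checked on this step itself: 77.4 kcal/mol from the rule, 77.3 kcal/mol from the calculation, a distance of 0.1 kcal/mol, inside the margin.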